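The question is which bonds change in `Oc1ccc([C:7](/[CH:4]=[CH:5]\[CH:2]=[CH2:8])=[CH2:9])cc1>>Oc1ccc([C:7]2=[CH:4][CH:5]=[CH:2][CH2:8][CH2:9]2)cc1`, how high the barrier of this step is, and what is to be allowed for on a next step of its class. A para-hydroxyphenyl group sits on C7, the one reacting atom that bears a substituent other than hydrogen; C4, C5 and C2 each bear one hydrogen, and C8 and C9 are methylene ends. The step drawn here, read from left to right, is a 6 pi electrocyclic ring closure.

The reactant is an open chain of six carbons that runs C9, C7, C4, C5, C2, C8. Its three double bonds as drawn are C7-C9, C5-C4 and C8-C2, and C4-C7 and C2-C5 are the single bonds between them. The double bond C5-C4 is drawn cis, with C7 and C2 on the same side of it. C7 is joined directly to the benzene ring, and the hydroxyl group stands para to that link. The chain ends C8 and C9 are joined in the product, so a ring closes: C8-C9 forms as a new single bond. C7-C9, C5-C4 and C8-C2 each drop to a single bond. C4-C7 and C2-C5 each rise to a double bond. No bond breaks as drawn, no hydrogen moves between carbons, and reactant and product are isomers. The product `Oc1ccc([C:7]2=[CH:4][CH:5]=[CH:2][CH2:8][CH2:9]2)cc1` holds a new six-membered ring, a cyclohexadiene, in which C8 and C9 are adjacent methylene carbons and C7 bears the para-hydroxyphenyl group on a ring double bond.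

The geometries come from B3LYP-D3(BJ)/def2-SVP; the barriers, electronic energies in the gas phase, count from the reactant at its lowest located minimum. This step's barrier is 23.9 kcal/mol at B3LYP-D3(BJ)/def2-SVP and 27.0 kcal/mol at ωB97M-V/def2-TZVP: it moves by +3.1 kcal/mol. Eight of ten of the 171 steps of its class computed alike show a move between +1.0 kcal/mol and +3.1 kcal/mol, with a median of +1.8 kcal/mol: this step lies at the upper edge of that span. The barrier at B3LYP-D3(BJ)/def2-SVP with the class's median added came within 1.3 kcal/mol of the barrier at ωB97M-V/def2-TZVP in eight of ten or more of these steps: allow for as much on a next step of the class. On this step itself 23.9 kcal/mol with the median added gives 25.7 kcal/mol, 1.3 kcal/mol from the 27.0 kcal/mol at ωB97M-V/def2-TZVP: within that allowance.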